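In `Cl[B-:8](Cl)([CH2:6][CH:2]=[CH2:9])[N+:7](C1CC1)=[CH2:5]>>Cl[B:8](Cl)[N:7](C1CC1)[CH2:5][CH2:9][CH:2]=[CH2:6]`, C9-C5 has to be made and C6-B8 has to be broken. As drawn, from left to right, this step is a transfer of the allyl group from boron to the imine carbon within the adduct of an allylborane with an imine, over a ring of six, giving an aminoborane. The left side is one molecule, `[CH2:9]=[CH:2][CH2:6][B-:8](Cl)(Cl)[N+:7](=[CH2:5])C1CC1`. Its formal charges sit on two adjacent atoms: minus on B8 and plus on N7. Boron carries two chlorine atoms, and N7 carries a cyclopropyl ring. The allyl group is attached to boron through its methylene carbon C6; C2 is its middle carbon, and C9 is its terminal methylene carbon, joined to C2 by the double bond. N7 is joined by a double bond to C5, an unsubstituted methylene carbon. The right side is also one molecule, `[CH2:6]=[CH:2][CH2:9][CH2:5][N:7]([B:8](Cl)Cl)C1CC1`. Every atom in it is formally neutral. The new bond C9-C5 joins the terminal carbon of the allyl group to the imine carbon, and C6-B8 is lost. C2-C6 rises to a double bond, while C9-C2 drops to a single bond. N7-C5 also drops to a single bond. The carbon that held boron on the left is a terminal alkene carbon on the right, at the end of an unbranched chain of four carbons running C5, C9, C2, C6 from N7. Boron is bonded to three atoms on the right. The class is one in which one molecule becomes another; a reaction energy here is the product side's energy less the reactant side's, taken between the reactant and the product, each at its lowest located minimum; the level is B3LYP-D3(BJ)/def2-SVP in the gas phase, for geometries and harmonic frequencies too; 298.15 K, every species an ideal gas at 1 atm; the entropy term means minus the temperature times the entropy of the product side less that of the reactant side, so lost entropy shows as a plus. In electronic energy the reaction energy is -23.9 kcal/mol, in free energy -22.6 kcal/mol: this step's correction comes to +1.3 kcal/mol. The correction splits into +1.4 kcal/mol from zero-point energy and thermal enthalpy and -0.1 kcal/mol from the entropy term. Leaving the class aside and counting all 17,607 computed steps in which one molecule becomes another, none larger than 26 non-hydrogen atoms, the median of the corrections is +0.1 kcal/mol and four in five fall between -1.6 kcal/mol and +3.1 kcal/mol; for a step whose class is not counted, that gives the rule by the count of molecules: the electronic reaction energy as it stands, margin 3.0 kcal/mol. The 192 steps counted for this class have their median correction at +1.5 kcal/mol, and four in five of the corrections lie between +0.5 kcal/mol and +2.6 kcal/mol; the step told here stands inside that range. The reaction energy in free energy of a further step of this class is estimated as its electronic reaction energy plus 1.5 kcal/mol, the margin being 1.1 kcal/mol, that range's farthest reach from its median, which covers at least four in five of the counted steps; such a margin covers the correction alone and says nothing of how accurate either reaction energy is; the class's margin, 1.1 kcal/mol, is more than half of its median correction's 1.5 kcal/mol: the class's rule tells the sign of the correction rather than its size. On this step the rule by the count of molecules adds nothing: -23.9 kcal/mol against -22.6 kcal/mol computed, 1.3 kcal/mol apart, inside the count's margin of 3.0 kcal/mol. The class's rule yields -23.9 kcal/mol plus 1.5 kcal/mol, that is -22.4 kcal/mol, and leaves 0.2 kcal/mol to the computed -22.6 kcal/mol: inside the class's margin of 1.1 kcal/mol; of the two the class's rule lands nearer.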